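I begin with this drawing: `CC(C)(C(=O)[N:4](C)[c:6]1cnc[cH:9][c:2]1-[c:7]1[c:3]([CH3:8])ccc[cH:10]1)c1cc(C(F)(F)F)cc(C(F)(F)F)c1`

Behind the coordinates and energies stands a neural network potential named OrbMol v2. I start at the far end, at the benzene ring with its two trifluoromethyl groups. From there I step to a carbon with two methyl groups, then to a carbonyl. The carbonyl carbon holds N4, which carries a methyl. N4 sits on C6 of the pyridine ring. I go round to C2, the neighbour of C6 and C9. There a bond leaves for C7 of the second benzene ring. That is my moving part, C7-C2. The motion is a rotation about the bond that joins two aromatic rings, through the plane. Next to the axis, C3 bears a methyl group, C10 bears a hydrogen, C6 bears a nitrogen substituent and C9 bears a hydrogen.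

The forecaster, with only the drawing in hand, judged this passage the kind one, for the two large groups lay on opposite sides of the axis and each met only a hydrogen. That gave two moderate contacts in place of one severe clash, and it recalled the passage of a biphenyl carrying a single ortho group on each ring. The amide nitrogen was the larger partner, the forecaster reasoned, yet it could turn its amide plane away from the pyridine ring and present a thinner face. Bending of the rings and stretching of the central bond were counted as further relief. Conjugation regained near the flat form took a little off the cost, while any lost contact between the tolyl ring and the amide or the distant arm put a little back. At the start, the forecaster pictured the rings held well twisted yet short of perpendicular, with a trace of conjugation surviving.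

Now I read the calculation. Values are gas-phase electronic energy, measured from the starting minimum, unless said otherwise. The path costs an 11.7 kcal/mol barrier in electronic energy. The barrier belongs to a single initial conformer. The forecast of 18.0 kcal/mol for the barrier in electronic energy proved 6.3 kcal/mol too high. With thermal terms added, I get a barrier of 12.9 kcal/mol in free energy at 298 K, low modes after Grimme. The end lies 1.7 kcal/mol above the start in electronic energy. In free energy at 298 K the end lies at 0.7 kcal/mol against the start. I also note a return barrier of 10.0 kcal/mol in electronic energy.

Now I turn to the shape. The angle between the two ring planes goes from about 50° in the first minimum to 1° in the transition structure and to about 70° in the second minimum. For the twist at the start the forecast came to 70°, about 20° too wide. At the saddle point C3 faces C9 and C10 faces C6. At the saddle point the torsion angle C3-C7-C2-C6 comes to -178°. I check the contacts next. At the saddle point, where C3 meets C9, H8···H9 is down to 1.91 Å. Where C10 passes C6, the nearest approach is H10···N4 at 2.06 Å. Last, I look at the axis itself. C7-C2 reads 1.51 Å in the transition state, against 1.49 Å in the first minimum and 1.49 Å in the second minimum. The angle C10-C7-C2 runs from 119° through 119° at the saddle to 120°.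

I keep one note on the method. The potential imitates ωB97M-V/def2-TZVPD. I also mark the edge of this path. A second flat form, C3 beside C6, was left out.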